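Student: What happens to this carboxylate in the step I was given?

Tutor: Which gives way sooner, the bond to the carboxylate carbon or the ring bond between nitrogen and oxygen? Let us begin with the drawing, and here is the step: `CCOc1ccc2[c:2]([C:4](=[O:1])[O-:9])[n:8][o:10][c:7]2c1>>CCOc1ccc([C:2]#[N:8])[c:7]([O-:10])c1.[C:4](=[O:1])=[O:9]`

The step drawn here, read from left to right, is a Kemp decarboxylation, in which a 1,2-benzisoxazole-3-carboxylate loses carbon dioxide as the N-O bond breaks, drawn as one step.

Read the left side slowly. A five-membered ring is fused to a benzene ring. Inside the five-membered ring, C2 is bonded to N8, N8 to O10, and O10 to C7. C2 also carries the carboxylate carbon C4, with O1 and O9 on it, and the formal negative charge is drawn on O9. An ethoxy group stands on the benzene ring, separated from C7 by one ring carbon.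

Now the right side. C4 has left with O1 and O9 as carbon dioxide, C2 and N8 make up a cyano group, and O10 is a negatively charged oxygen on C7. So two bonds break, C4-C2 and N8-O10, and the drawing marks no new bond between separate atoms. That leaves open questions. Do the two breaks belong to one stage or to two? How far has each come at the saddle point? Where does the negative charge go?

The path runs in one stage. The two bonds begin with a C4-C2 distance of 1.53 Å at the reactant end of the path and an N8-O10 distance of 1.41 Å. The saddle point has C4-C2 at 1.80 Å and N8-O10 at 2.14 Å at the transition state.

To say how far each has come, we need a scale: the bond orders are of Wiberg's kind, in the IAO basis and the charges are IAO charges, at B3LYP-D3(BJ)/ma-def2-SVP (with p functions on hydrogen). In the calculation, N8-O10 stands at 67% of its change in bond order at the transition state, while C4-C2 stands at 45% of its change in bond order. As for the sequence, along the path N8-O10 changes before C4-C2. The two changes run with a synchronicity of 0.80 at the transition state. Over both bonds, the two breaking bonds have made 56% of their change in bond order on average at the transition state, and the transition state is central.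

And the charge on the oxygen that is being released? O10 starts with -0.21 e on O10 at the reactant end of the path, and then comes -0.53 e on O10 at the transition state.

How high is the climb, and where does the step end? The setting, unless another is named: free energy (low modes after Grimme, 1 atm), ωB97M-V/def2-TZVP//B3LYP-D3(BJ)/ma-def2-SVP (with p functions on hydrogen), a conductor-like polarizable continuum model of acetonitrile, with a barrier measured from the reactant at its lowest located minimum; the geometries were optimised in that medium too. For this path the calculation gives a barrier that comes to 24.3 kcal/mol in free energy (low modes after Grimme, 1 atm) above the reactant at its lowest located minimum at ωB97M-V/def2-TZVP//B3LYP-D3(BJ)/ma-def2-SVP (with p functions on hydrogen) in a conductor-like polarizable continuum model of acetonitrile. The step ends with a reaction energy that comes to -39.4 kcal/mol in free energy (low modes after Grimme, 1 atm) between the separate, relaxed molecules of the two sides at ωB97M-V/def2-TZVP//B3LYP-D3(BJ)/ma-def2-SVP (with p functions on hydrogen) in a conductor-like polarizable continuum model of acetonitrile.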